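Question: which bonds have to be made and broken in the step `C/[N:7]=[CH:4]/[O:9][C:2](=O)C(F)(F)F>>C[N:7]([CH:4]=[O:9])[C:2](=O)C(F)(F)F`, how high is its barrier, and what does that say for a next step of its class?

The step drawn here, read from left to right, is a Mumm rearrangement.

N7-C2 has to be made and O9-C2 has to be broken, and these two are the bonds that form or break. C2 is the atom that changes partners: it is the carbonyl carbon of an acyl group, bonded to O9 in the reactant and to N7 in the product. That acyl group stays whole in the step, with C2 bearing its carbonyl oxygen and its trifluoromethyl group on both sides of the arrow.

The reactant `C/[N:7]=[CH:4]/[O:9][C:2](=O)C(F)(F)F` is an open chain with no ring and no formal charge. N7 bears a methyl group and is joined by a double bond to C4. C4 bears one hydrogen and O9, and O9 bears the acyl group. The reacting atoms thus form the chain N7, C4, O9, C2, whose two ends are the atoms of the new bond.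

Two further bonds change their order in the same step: C4-N7 drops to a single bond and C4-O9 rises to a double bond.

The product `C[N:7]([CH:4]=[O:9])[C:2](=O)C(F)(F)F` is an imide and an isomer of the reactant. N7 now bears three carbon groups: the methyl group, the formyl group made up of C4 and O9, and the acyl group on C2.

Counted from the reactant at its lowest located minimum: electronic energies, gas phase, geometries from B3LYP-D3(BJ)/def2-SVP throughout.

The barrier of this step: 15.9 kcal/mol at B3LYP-D3(BJ)/def2-SVP; 17.3 kcal/mol at ωB97M-V/def2-TZVP; the move, +1.4 kcal/mol.

That move has a median of +1.9 kcal/mol in its class (110 steps computed alike) and runs from +0.8 kcal/mol to +2.7 kcal/mol in eight of ten: this step lies inside that span.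

Add the class's median to a barrier at B3LYP-D3(BJ)/def2-SVP: in eight of ten or more of these steps the sum lay within 1.1 kcal/mol of the barrier at ωB97M-V/def2-TZVP; on a next step of the class allow for as much.

For this step the sum is 17.8 kcal/mol and the barrier at ωB97M-V/def2-TZVP 17.3 kcal/mol: 0.5 kcal/mol apart, within the allowance; with nothing added the two barriers lie 1.4 kcal/mol apart; this step is one of the 110 steps counted.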